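`[CH2:1]=[S+:5][O-:8].C[C:7](C)=[CH:9]C(F)F>>C[C:7]1(C)[CH2:1][S:5][O:8][C@@H:9]1C(F)F`

`[CH2:1]=[S+:5][O-:8].C[C:7](C)=[CH:9]C=O>>C[C:7]1(C)[CH2:1][S:5][O:8][C@@H:9]1C=O`

As drawn, from left to right, either reaction is a 1,3-dipolar cycloaddition of a sulfine (a thiocarbonyl oxide) to an alkene.

The difluoromethyl member and the formyl member start from the same sulfine, and their alkenes share one carbon frame. In the sulfine, the methylene carbon C1 is double-bonded to S5, which carries the positive charge and is also bonded to O8, which carries the negative charge. In each alkene, C7 bears two methyl groups and is double-bonded to C9, which bears one hydrogen and one further group. Two bonds form, the same pair in both reactions: C1-C7 joins the methylene end of the sulfine to the dimethyl carbon, and O8-C9 joins the oxygen end to the other alkene carbon. C1-S5 drops to a single bond, and so does C7-C9. No atom or group leaves either molecule. The one change is the further group on C9: difluoromethyl in the difluoromethyl member, formyl in the formyl member. That group is bonded directly to C9, an atom that gains a bond. Each product is a five-membered ring of C1, S5, O8, C9 and C7, with sulfur and oxygen bonded to each other and no formal charges left. C7 keeps its two methyl groups, and C9 keeps its group and becomes a stereocentre.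

A gap is called only where it is larger than 1.0 kcal/mol; each structure is the one optimised at B3LYP-D3(BJ)/def2-SVP, whatever the level of its energy; a barrier means, for both members, the height above the separated molecules; electronic energy and the gas phase apply to every barrier here. For the difluoromethyl member the barrier at B3LYP-D3(BJ)/def2-SVP is 9.2 kcal/mol, for the formyl member it is 9.6 kcal/mol, a gap of 0.4 kcal/mol: too close to call. The difluoromethyl member comes to a barrier of 18.8 kcal/mol at B3LYP-D3(BJ)/def2-TZVP, the formyl member to one of 17.7 kcal/mol: the formyl member has the lower barrier, by 1.1 kcal/mol. The barriers move by +9.6 kcal/mol for the difluoromethyl member and by +8.1 kcal/mol for the formyl member between B3LYP-D3(BJ)/def2-SVP and B3LYP-D3(BJ)/def2-TZVP; the formyl member's barrier less the difluoromethyl member's makes a gap of +0.4 kcal/mol before the change and of -1.1 kcal/mol after, a move of 1.5 kcal/mol. Across 436 counted pairs of 356 reactions in this class, the same change of level moves a barrier by 9.1 kcal/mol in the median and a pair's gap by 0.9 kcal/mol, sizes without sign; eight of ten gaps move by 1.5 kcal/mol or less; of the 297 pairs whose gap is called at B3LYP-D3(BJ)/def2-SVP, the order at B3LYP-D3(BJ)/def2-TZVP is the same in 243, the reverse in none and too close to call in 54; this pair is one of those counted. With a further pair of the class in view, the gap at B3LYP-D3(BJ)/def2-TZVP is estimated as the gap at B3LYP-D3(BJ)/def2-SVP, plus or minus 1.5 kcal/mol in eight cases of ten; against a gap's 0.9 kcal/mol, a barrier's own median move is 9.1 kcal/mol: twice as much or more; how true either level is lies outside these numbers. For this pair the gap's move is 1.5 kcal/mol: within the 1.5 kcal/mol that covers eight cases of ten; at B3LYP-D3(BJ)/def2-SVP the two are too close to call; at B3LYP-D3(BJ)/def2-TZVP the formyl member has the lower barrier.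

How often such an estimate holds was counted on some computed cases of the class; for further cases it may hold less often.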